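`C=C[N:1]=[N+:6]=[N-:7].Brc1ccc([C:5]#[CH:9])cc1`

What does exchanging the group on C5 do to the step `C=C[N:1]=[N+:6]=[N-:7].Brc1ccc([C:5]#[CH:9])cc1>>C=C[n:1]1[n:6][n:7][c:5](-c2ccc(Br)cc2)[cH:9]1`?

The single change is that group: a 4-bromophenyl ring in one member, an oxazol-2-yl ring in the other. The azide `C=C[N:1]=[N+:6]=[N-:7]` is common to both, and it meets either the alkyne `[CH:9]#[C:5]c1ccc(Br)cc1` or the alkyne `[CH:9]#[C:5]c1ncco1`. Two bonds form, N1-C9 and N7-C5. The varied group therefore sits directly on an atom that gains a bond, while C9, its neighbour in the alkyne, carries hydrogen in both members.

This leaves three questions. How high is the barrier with each group? How do the two new bonds compare at each transition state? What charge sits on the alkyne carbons there?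

The level is ωB97M-V/def2-TZVP//B3LYP-D3(BJ)/def2-SVP in the gas phase, the energies are given in electronic energy and a barrier is counted from the separated molecules, unless something else is named. For the barrier, going from the oxazol-2-yl member to the 4-bromophenyl member raises the barrier in electronic energy above the separated molecules at ωB97M-V/def2-TZVP//B3LYP-D3(BJ)/def2-SVP in the gas phase by 1.4 kcal/mol, from 20.0 kcal/mol to 21.4 kcal/mol.

Now the transition states, where by bond order is meant the Wiberg bond order in the IAO basis, by charge the IAO charge, at B3LYP-D3(BJ)/def2-SVP. How far along the path does each one stand? The transition state is early in both members.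

The bond to ask about next is N7-C5, at the carbon that carries the group, and then N1-C9. Side by side, the two members are about the same in the N1-C9 distance, the N7-C5 distance and the charge on N1, all at the transition state. Within each member, N1-C9 at the transition state of the 4-bromophenyl member, 2.17 Å, is shorter than N7-C5, 2.23 Å, and N7-C5 at the transition state of the oxazol-2-yl member, 2.25 Å, is longer than N1-C9, 2.16 Å. Which bond has come further in each? At the transition state of the 4-bromophenyl member, N1-C9 and N7-C5 are about equally far along, and at the transition state of the oxazol-2-yl member, N1-C9 and N7-C5 are about equally far along.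

The charges come next, beginning at the substituted carbon. The charge on C5 at the transition state of the 4-bromophenyl member, -0.05 e, is more positive than that at the transition state of the oxazol-2-yl member, -0.08 e. At its neighbour, the charge on C9 at the transition state of the oxazol-2-yl member, -0.14 e, is more positive than that at the transition state of the 4-bromophenyl member, -0.17 e. The terminal azide nitrogen shows a charge of -0.14 e on N7 at the transition state of the 4-bromophenyl member, against a charge of -0.12 e on N7 at the transition state of the oxazol-2-yl member.

Both products, `C=Cn1cc(-c2ccc(Br)cc2)nn1` and `C=Cn1cc(-c2ncco2)nn1`, contain a new ring of five atoms. Where does the step end in energy? The reaction energy in electronic energy between the separate, relaxed molecules of the two sides at ωB97M-V/def2-TZVP//B3LYP-D3(BJ)/def2-SVP in the gas phase for the 4-bromophenyl member, -73.1 kcal/mol, is higher than that for the oxazol-2-yl member, -76.0 kcal/mol.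

For the method used for the geometries, the barrier in electronic energy above the separated molecules at B3LYP-D3(BJ)/def2-SVP in the gas phase for the oxazol-2-yl member, 14.4 kcal/mol, and that for the 4-bromophenyl member, 15.2 kcal/mol, are about the same.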